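`CS(=O)(=O)[N:6]=[N+:3]=[N-:4].CO/[CH:1]=[CH:5]/C`

Both reactions start from the same azide, `CS(=O)(=O)[N:6]=[N+:3]=[N-:4]`, and in both its two end nitrogens add across a carbon-carbon double bond that carries a methyl group on C5. N6, the nitrogen bearing the sulfonyl group, forms a new bond to C1, and N4 forms a new bond to C5. Two bonds form in this step, C1-C5 drops to a single bond, N6-N3 drops to a single bond, and a five-membered ring of C1, N6, N3, N4 and C5 closes, as drawn here for one of the pair: `CS(=O)(=O)[N:6]=[N+:3]=[N-:4].CO/[CH:1]=[CH:5]/C>>CO[C@@H:1]1[N:6](S(C)(=O)=O)[N:3]=[N:4][C@H:5]1C`.

What differs between the two? The group on C1: methoxy in `C/C=C/OC`, methyl in `C/C=C/C`. The varied group stands directly on an atom that takes on a new bond.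

What does this change do to the barrier? Here the level is ωB97M-V/def2-TZVP//B3LYP-D3(BJ)/def2-SVP in the gas phase, energies are told in electronic energy and a barrier is measured from the separated molecules, save where something else is named. In the calculation, going from the methyl member to the methoxy member lowers the barrier in electronic energy above the separated molecules at ωB97M-V/def2-TZVP//B3LYP-D3(BJ)/def2-SVP in the gas phase by 3.9 kcal/mol, from 18.6 kcal/mol to 14.7 kcal/mol. Beside these figures, the barrier in electronic energy above the separated molecules at B3LYP-D3(BJ)/def2-SVP in the gas phase for the methoxy member, 7.4 kcal/mol, is lower than that for the methyl member, 11.5 kcal/mol.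

Which bond should be looked at first? The varied group stands on C1. The bond to ask about next is N6-C1. In the optimised structures, N6-C1 at the transition state of the methyl member, 2.24 Å, is shorter than that bond at the transition state of the methoxy member, 2.41 Å. Its bond order gives a second measure, and bond orders are Wiberg bond orders in the IAO basis, at B3LYP-D3(BJ)/def2-SVP. How much of its change has this bond made? The share of its change in bond order that N6-C1 has made at the transition state of the methyl member, 28%, is larger than that at the transition state of the methoxy member, 18%.

What of N4-C5, at the other end of the double bond? C5 carries its methyl group in both members. On this bond, N4-C5 at the transition state of the methoxy member, 2.05 Å, is shorter than that bond at the transition state of the methyl member, 2.13 Å. As for its progress, the share of its change in bond order that N4-C5 has made at the transition state of the methyl member, 37%, and that at the transition state of the methoxy member, 41%, are about the same.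

How do the two forming bonds stand within each member? N4-C5 is further along than N6-C1 at the transition state of the methoxy member, and N4-C5 at the transition state of the methoxy member, 2.05 Å, is shorter than N6-C1, 2.41 Å. Turning to the methyl member, N6-C1 at the transition state of the methyl member, 2.24 Å, is longer than N4-C5, 2.13 Å. There, N6-C1 stands at 28% of its change in bond order at the transition state of the methyl member, and N4-C5 stands at 37% of its change in bond order.

Where along the path do these structures stand? The transition state is early in both members.

Where does the step end? For the step as a whole, the reaction energy in electronic energy between the separate, relaxed molecules of the two sides at ωB97M-V/def2-TZVP//B3LYP-D3(BJ)/def2-SVP in the gas phase for the methyl member, -32.7 kcal/mol, and that for the methoxy member, -33.2 kcal/mol, are about the same.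

Does the barrier go along with the N4-C5 distance at the transition state? In this pair the lower barrier in electronic energy above the separated molecules at ωB97M-V/def2-TZVP//B3LYP-D3(BJ)/def2-SVP in the gas phase goes with the shorter N4-C5 distance at the transition state.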